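`C/[C:5](N)=[C:3](\C)C/[N:1]=[CH:8]/N`

Which bonds have to be made and broken between C5, C3, N1 and C8 in `C/[C:5](N)=[C:3](\C)C/[N:1]=[CH:8]/N>>C[C:5]1(N)[CH:8](N)[N:1]2C[C:3]21C`, and what does the barrier of this step come to?

What changes in this step is this: a carbon-carbon bond forms, a carbon-nitrogen bond forms, a carbon-carbon double bond becomes a single bond and a carbon-nitrogen double bond becomes a single bond; the class of this step holds steps that start from one molecule, taken from a public data set and computed anew, that share one pattern of such changes with it. Membership goes by the changing bonds and by which of them share an atom, not by what else the molecule bears; the largest member has 9 non-hydrogen atoms.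

C5-C8 and C3-N1 are the two new bonds, each joining an end of one double bond to an end of the other. C5-C3 drops to a single bond, and C8-N1 drops to a single bond. The reactant is an open chain with one carbon-carbon double bond and one carbon-nitrogen double bond, and a methylene group links the two, running from C3 to N1. C5 bears a methyl group and an amino group. C3 bears a methyl group and that methylene. C8 bears a hydrogen and an amino group. At the saddle point, C5, C8, N1 and C3 form a ring of four atoms. The product is a fused bicycle, a three-membered ring and a four-membered ring that share one carbon-nitrogen bond, with the methylene in the three-membered ring. N1 now bears three carbons, C8 bears two nitrogens, a hydrogen and C5, and C3 and C5 each bear three carbons and one nitrogen.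

Both barriers count from the minimum at the reactant end of the path, at B3LYP-D3(BJ)/def2-SVP in the gas phase, with geometries and harmonic frequencies of that level; in this class one molecule passes through the saddle point. No vibration is ever at rest; what all of them keep at absolute zero is the zero-point energy, and its change enters the barrier. With zero-point energy the barrier of this step reads 77.5 kcal/mol, in electronic energy 79.6 kcal/mol: they differ by the correction, -2.1 kcal/mol. Over 77 counted steps of the class: a median correction of -1.9 kcal/mol, -2.8 kcal/mol to -0.5 kcal/mol for four in five; this step's correction lies inside that range. With only the electronic barrier of a further step in hand: take off 1.9 kcal/mol, keep 1.4 kcal/mol as margin; at least four of five counted steps lay inside. 79.6 kcal/mol less 1.9 kcal/mol leaves 77.7 kcal/mol; computed: 77.5 kcal/mol; the gap, 0.2 kcal/mol, lies inside the margin.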